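Look first at what sits on the reacting atoms. In `Clc1ccc([N:6]=[N+:1]=[N-:9])cc1` the nitrogen N6 carries the chlorophenyl ring, N1 is the central azide nitrogen with the formal positive charge, and N9 is the free end with the formal negative charge. In `NC(=O)[CH:8]=[CH2:4]` the carbon C8 carries the amide group, while C4 is an unsubstituted methylene end. What has to happen? N6-C4 forms and N9-C8 forms, so a ring closes and you arrive at `NC(=O)[C@H:8]1[N:9]=[N:1][N:6](c2ccc(Cl)cc2)[CH2:4]1`. C4-C8 and N6-N1 each drop to a single bond in the same step. At the saddle point the reacting atoms make a ring of five atoms, and the amide carbonyl is s-cis to the reacting C4-C8 double bond.

How high would you put the climb from the drawings alone? The forecaster reasoned that the amide carbonyl, conjugated to the double bond, should make the alkene easier to attack than an unactivated one. It reasoned that the chlorophenyl group would work mildly against this, so the net help should be limited. The forecaster expected the s-cis shape to keep the carbonyl conjugated and to cost nothing extra, since N9 bears no substituent. For the reaction energy, the forecaster thought of two pi bonds traded for two sigma bonds, with something given back by the new ring and by the azide's lost delocalization, so it expected a clear release of energy.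

Now you need a convention: energies are given in electronic energy at ωB97M-V/def2-TZVP//B3LYP-D3(BJ)/def2-SVP in the gas phase, unless something else is named, and a barrier is counted from the separated molecules. For this saddle point the calculation finds a barrier in electronic energy above the separated molecules at ωB97M-V/def2-TZVP//B3LYP-D3(BJ)/def2-SVP in the gas phase that comes to 16.0 kcal/mol. On the height of the climb, the blind forecast of 21.0 kcal/mol for the barrier in electronic energy above the separated molecules at ωB97M-V/def2-TZVP//B3LYP-D3(BJ)/def2-SVP in the gas phase lies 5.0 kcal/mol over the calculated value. The blind forecast of -25.0 kcal/mol for the reaction energy in electronic energy between the separate, relaxed molecules of the two sides at ωB97M-V/def2-TZVP//B3LYP-D3(BJ)/def2-SVP in the gas phase lies 8.1 kcal/mol over the calculated value.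

Is that the only number you may call the barrier? Walk through the kinds of energy. As a start, going from electronic energy to electronic energy with zero-point energy at B3LYP-D3(BJ)/def2-SVP in the gas phase raises the barrier, counted from the separated molecules, by 1.3 kcal/mol. The enthalpy of activation is the difference in enthalpy between the transition state and the starting molecules, meaning the electronic energy with zero-point and thermal terms included. In this case going from electronic energy to enthalpy at B3LYP-D3(BJ)/def2-SVP in the gas phase moves the barrier, counted from the separated molecules, by 0.7 kcal/mol, which counts as about the same. What about free energy? Here going from electronic energy to free energy (harmonic, 1 atm) at B3LYP-D3(BJ)/def2-SVP in the gas phase raises the barrier, counted from the separated molecules, by 13.5 kcal/mol, and you then quote a barrier in free energy (harmonic, 1 atm) above the separated molecules at ωB97M-V/def2-TZVP//B3LYP-D3(BJ)/def2-SVP in the gas phase that comes to 29.5 kcal/mol. Change the standard state and the same saddle point has a barrier in free energy (harmonic, 1 M) above the separated molecules at ωB97M-V/def2-TZVP//B3LYP-D3(BJ)/def2-SVP in the gas phase that comes to 27.6 kcal/mol. Treat the low modes differently, and you obtain a barrier in free energy (low modes after Grimme, 1 atm) above the separated molecules at ωB97M-V/def2-TZVP//B3LYP-D3(BJ)/def2-SVP in the gas phase that comes to 30.9 kcal/mol.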